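`COC[C@@:1]1([Se@@:8](C)=[O:2])CCCC[CH2:9]1`

H9-O2 forms, H9-C9 breaks and C1-Se8 breaks in the reaction as drawn: `COC[C@@:1]1([Se@@:8](C)=[O:2])CCCC[CH2:9]1>>COC[C:1]1=[CH:9]CCCC1.C[Se:8][OH:2]`. The step drawn here, read from left to right, is a selenoxide syn elimination. On the left stands a single molecule, `COCC1([Se@@](C)=O)CCCCC1`, built on a six-membered carbon ring. C1 is a ring atom, and beyond its two ring neighbours it carries a methoxymethyl group and the selenium atom Se8. Se8 bears a methyl group and O2, and the selenium-oxygen bond is drawn double here. C9 is a ring neighbour of C1, a methylene carbon that holds H9 and one further hydrogen. H9 passes from C9 to O2, and selenium leaves the ring in the same step. C9-C1 rises to a double bond. The right side shows two molecules. One is the ring alkene `COC[C:1]1=[CH:9]CCCC1`, with the methoxymethyl group on C1 and one hydrogen on C9. The other is `C[Se:8][OH:2]`, where selenium holds the methyl group and a hydroxyl group made of O2 and the former H9, and the selenium-oxygen bond is drawn single. One set of geometries, optimised at B3LYP-D3(BJ)/def2-SVP, serves both levels; the energies are electronic, in the gas phase; by reaction energy is meant the difference between the separate, relaxed molecules of the two sides. This step's reaction energy reads 0.0 kcal/mol at M06-2X/def2-TZVP and 1.4 kcal/mol at ωB97M-V/def2-TZVP: a shift of +1.4 kcal/mol. Among the 99 steps counted for this class, the median shift is +1.0 kcal/mol, with eight of ten between +0.6 kcal/mol and +1.4 kcal/mol; this step is among those counted and lies at the upper end of that span. On a further step of the class, add 1.0 kcal/mol to the value at M06-2X/def2-TZVP, and the result estimates its reaction energy at ωB97M-V/def2-TZVP, usually to within 0.4 kcal/mol, as far as that span reaches from the median; the margin tells how well the one level can stand in for the other in this class, not how accurate either is. Worked on this step, 0.0 kcal/mol plus 1.0 kcal/mol makes 1.0 kcal/mol; the value computed at ωB97M-V/def2-TZVP is 1.4 kcal/mol, a gap of 0.4 kcal/mol, inside the margin.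

How often such an estimate holds was counted on some computed cases of the class; for further cases it may hold less often.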